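`CC/[CH:2]=[N+:1](/C)[O-:6].CO[CH:5]=[CH2:9]>>CC[C@@H:2]1[N:1](C)[O:6][CH2:9][C@H:5]1OC`

`CC/[CH:2]=[N+:1](/C)[O-:6].C[CH:5]=[CH2:9]>>CC[C@@H:2]1[N:1](C)[O:6][CH2:9][C@H:5]1C`

As drawn, from left to right, either reaction is a 1,3-dipolar cycloaddition of a nitrone to an alkene.

The nitrone is the same in the methoxy member and the methyl member: an ethyl group on C2, a methyl group on N1, a double bond between C2 and N1, and O6 attached to N1, with a positive formal charge on N1 and a negative one on O6. Its partner in both is a terminal alkene, with C9 as the bare methylene end and C5 as the substituted carbon. Two bonds form in both reactions, C2-C5 and O6-C9. No bond breaks as drawn: C2-N1 drops to a single bond, and C5-C9 drops to a single bond. The one change is the group on C5. In the methoxy member, C5 carries a methoxy group, joined through its oxygen, and the partner is methyl vinyl ether. In the methyl member, C5 carries a methyl group, and the partner is propene. Either way, the group sits directly on an atom that gains a bond. Each product is a neutral isoxazolidine, a saturated ring of five atoms running N1, C2, C5, C9, O6 and back to N1. The ethyl group stays on C2, and the methyl group stays on N1. C2 and C5 are both stereocentres, each drawn with a defined configuration.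

At 1.0 kcal/mol or less a gap counts as too close to call; both members' barriers are counted from the separated molecules; every barrier below is an electronic energy in the gas phase; the geometries come from B3LYP-D3(BJ)/def2-SVP for both levels.

At B3LYP/def2-SVP the calculation gives 22.4 kcal/mol for the methoxy member and 20.0 kcal/mol for the methyl member; the methyl member's is the lower by 2.4 kcal/mol.

The barriers at B3LYP-D3(BJ)/def2-SVP are 14.5 kcal/mol for the methoxy member and 11.9 kcal/mol for the methyl member: the two lie 2.6 kcal/mol apart, and the methyl member has the lower barrier.

From B3LYP/def2-SVP to B3LYP-D3(BJ)/def2-SVP the methoxy member's barrier moves by -7.9 kcal/mol and the methyl member's by -8.1 kcal/mol; the methyl member's barrier less the methoxy member's makes a gap of -2.4 kcal/mol before the change and of -2.6 kcal/mol after, a move of 0.2 kcal/mol.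

For the 348 pairs counted in this class, which 443 reactions make up, 8.8 kcal/mol is the median size of a barrier's move and 0.5 kcal/mol that of a gap's; eight of ten gaps move by 0.9 kcal/mol or less; of the 245 pairs with a called gap at B3LYP/def2-SVP the order is the same at B3LYP-D3(BJ)/def2-SVP for 228, the other way round for none and too close to call for 17; the class's count takes in this pair too.

When a further pair of the class is taken up, carry the gap over from B3LYP/def2-SVP to B3LYP-D3(BJ)/def2-SVP unchanged and allow 0.9 kcal/mol, which covers eight cases of ten; a single barrier is another matter: its median move, 8.8 kcal/mol, is at least twice the gap's, 0.5 kcal/mol; none of these numbers says how accurate either level is.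

This pair's gap moves by 0.2 kcal/mol, within the allowance of 0.9 kcal/mol; the methyl member has the lower barrier at B3LYP/def2-SVP and at B3LYP-D3(BJ)/def2-SVP alike: the order holds.

How often such an estimate holds was counted on some computed cases of the class; for further cases it may hold less often.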